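`C/C=[C:7](N)/[C:4](=[CH:2]\C)[NH2:6]`

Two amino groups sit on neighbouring carbons of this open chain, on C4 and on C7, and each of those carbons is also an alkene carbon: `C/C=[C:7](N)/[C:4](=[CH:2]\C)[NH2:6]>>C/C=[C:7](\N)[CH:2](C)[C-:4]=[NH2+:6]`. The steps of one class all share one pattern of changing bonds between the same elements; in this step a carbon-carbon bond forms, a carbon-carbon bond breaks, a carbon-nitrogen single bond becomes a double bond and a carbon-carbon double bond becomes a single bond; the members are steps that start from one molecule, taken from a public data set and computed anew. The class takes in which changing bonds share an atom and leaves out all else in a structure; in size the members go up to 10 non-hydrogen atoms.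

The reactant is an uncharged diene, an unbranched chain of six carbons with a methyl group at each end. C4 and C7 stand at the middle of the chain, joined by a single bond. The amino nitrogen on C4 is N6. C4 is double-bonded to C2, which carries one hydrogen and one of the methyl groups. C7 is double-bonded to an unlabelled carbon, which carries one hydrogen and the other methyl group. C4 and C7 bear no hydrogen of their own.

In this step C7-C2 forms and C4-C7 breaks. C4-N6 rises to a double bond and C4-C2 drops to a single bond. At the saddle point C2, C4 and C7 form a three-membered ring, with N6 outside it. In the product C2 is a branching carbon, bonded to C7, C4, its methyl group and its hydrogen. C4 has just two neighbours, C2 and N6, and carries a formal negative charge, while N6, with its two hydrogens, carries a formal positive charge.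

In this class one molecule passes through the saddle point; level, geometries and harmonic frequencies: B3LYP-D3(BJ)/def2-SVP; an ideal gas, 298.15 K, 1 atm; barriers count from the minimum at the reactant end of the path. Zero-point energy, thermal enthalpy and entropy all change on the way up; the first two changes, and minus the temperature times the third, make the electronic barrier a free energy of activation. In electronic energy the barrier is 73.0 kcal/mol, in free energy 71.3 kcal/mol: this step's correction comes to -1.7 kcal/mol. 110 steps counted for the class: a median correction of -1.6 kcal/mol, four in five between -2.5 kcal/mol and -0.8 kcal/mol; this step's correction lies inside that range. Taking 1.6 kcal/mol off the electronic barrier of each of these steps gave the one in free energy to within 0.9 kcal/mol in at least four cases in five: the margin to keep. Tried on this step: 73.0 kcal/mol with 1.6 kcal/mol taken off comes to 71.4 kcal/mol; the calculation gives 71.3 kcal/mol: 0.1 kcal/mol off, inside the margin.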